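Let us put the whole step on the board: `CS[C:9](=[S:5])[O:3][C:7]1(C(F)F)CC[CH2:1]1>>CS[C:9]([SH:5])=[O:3].FC(F)[C:7]1=[CH:1]CC1`. We start on the left and look at C7. It is a carbon of a four-membered ring, and it carries the difluoromethyl group and O3. Its ring neighbour C1 carries H1. O3 is joined to C9, and C9 holds S5 as a double-bonded sulfur beside the methylthio group.

As drawn, from left to right, this step is a Chugaev elimination.

Now we read the changes from the two sides. H1-S5 forms, H1-C1 breaks and C7-O3 breaks. C1-C7 rises to a double bond, O3-C9 rises to a double bond, and C9-S5 drops to a single bond. On the right we have two molecules: the ring alkene with the difluoromethyl group on C7, and a small fragment in which S5 carries the former H1 and C9 holds O3 as a carbonyl oxygen.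

At the saddle point the reacting atoms form a ring of six atoms: H1, S5, C9, O3, C7 and C1. That saddle point and the minima on both sides are optimised at B3LYP-D3(BJ)/def2-SVP, and every other level on our board is a single point on those geometries. Three questions stay open. How high is the barrier at the geometry's own level? What do the three other levels give for it? And how far does each of them stand from that first value?

Unless something else is named, barriers are counted from the reactant at its lowest located minimum and given in electronic energy, in the gas phase, at B3LYP-D3(BJ)/def2-SVP. Our reference value is a barrier that comes to 36.5 kcal/mol above the reactant at its lowest located minimum, in electronic energy at B3LYP-D3(BJ)/def2-SVP in the gas phase. The first of the single points brings a barrier that comes to 37.2 kcal/mol above the reactant at its lowest located minimum, in electronic energy at B3LYP/6-31G(d)//B3LYP-D3(BJ)/def2-SVP in the gas phase. The second single point brings a barrier that comes to 42.7 kcal/mol above the reactant at its lowest located minimum, in electronic energy at ωB97X-D/def2-SVP//B3LYP-D3(BJ)/def2-SVP in the gas phase. The third brings a barrier that comes to 41.3 kcal/mol above the reactant at its lowest located minimum, in electronic energy at ωB97X-D/def2-TZVP//B3LYP-D3(BJ)/def2-SVP in the gas phase.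

Now we write the two products against the reactant, in the same order of levels. We begin with a reaction energy that comes to 20.4 kcal/mol between the separate, relaxed molecules of the two sides, in electronic energy at B3LYP-D3(BJ)/def2-SVP in the gas phase. The first single point has a reaction energy that comes to 15.2 kcal/mol between the separate, relaxed molecules of the two sides, in electronic energy at B3LYP/6-31G(d)//B3LYP-D3(BJ)/def2-SVP in the gas phase. The second has a reaction energy that comes to 21.1 kcal/mol between the separate, relaxed molecules of the two sides, in electronic energy at ωB97X-D/def2-SVP//B3LYP-D3(BJ)/def2-SVP in the gas phase. The third has a reaction energy that comes to 14.8 kcal/mol between the separate, relaxed molecules of the two sides, in electronic energy at ωB97X-D/def2-TZVP//B3LYP-D3(BJ)/def2-SVP in the gas phase.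

How far does each barrier stand from our reference value? We take the single points once more in their order, and for the first of them, set against B3LYP-D3(BJ)/def2-SVP, B3LYP/6-31G(d)//B3LYP-D3(BJ)/def2-SVP moves the barrier, counted from the reactant at its lowest located minimum, by 0.7 kcal/mol: the two values count as about the same; both barriers are in electronic energy in the gas phase. For the second of them, set against B3LYP-D3(BJ)/def2-SVP, ωB97X-D/def2-SVP//B3LYP-D3(BJ)/def2-SVP raises the barrier, counted from the reactant at its lowest located minimum, by 6.2 kcal/mol; both barriers are in electronic energy in the gas phase. For the third, set against B3LYP-D3(BJ)/def2-SVP, ωB97X-D/def2-TZVP//B3LYP-D3(BJ)/def2-SVP raises the barrier, counted from the reactant at its lowest located minimum, by 4.8 kcal/mol; both barriers are in electronic energy in the gas phase.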